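`O/N=C1/C[CH2:9][C@H:5]1[OH:2]>>O/N=C(/C[CH3:9])[CH:5]=[O:2]` is the first reaction and `N[C:4]1=[C:11](N)C[CH2:10][C:7]1=O>>N[C:4](=[C:7]=O)[C:11]1(N)C[CH2:10]1` is the second. Between the ring opening of a hydroxy cyclobutanone oxime, where a hydrogen goes from oxygen to carbon, and the ring contraction of a diamino cyclopentenone to a ketene, where carbon alone shifts, which has the higher barrier, and is the gap between the two the same in electronic energy and in free energy?

I start with the oxime. The starting material `O/N=C1/C[CH2:9][C@H:5]1[OH:2]` is a ring of four carbon atoms. One ring carbon carries the oxime, a carbon-nitrogen double bond with a hydroxy group on nitrogen. Its ring neighbour is C5, which bears one hydrogen and the alcohol group, O2 with H2 on it, and which the drawing marks as a stereocentre. C9 is a methylene group and the ring neighbour of C5 on the other side. Another methylene group, unlabelled, links C9 back to the oxime carbon. Two bonds break and one forms. C9-C5 breaks, and with it the ring is gone. O2-H2 breaks and C9-H2 forms: the alcohol hydrogen ends up on the carbon that C5 has let go. C5-O2 rises to a double bond. The product `O/N=C(/C[CH3:9])[CH:5]=[O:2]` is an open chain. C9 is now a methyl group, the end of an ethyl group on the oxime carbon, and C5 with O2 is an aldehyde on that same carbon. The oxime and its hydroxy group go through untouched, drawn with the same geometry on both sides, and the stereocentre mark on C5 is gone. New at the end are the aldehyde and the ethyl group; gone are the four-membered ring and the alcohol. The reacting atoms H2, O2, C5 and C9 form a ring of four at the saddle point.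

Now the enone. The starting material `N[C:4]1=[C:11](N)C[CH2:10][C:7]1=O` is a ring of five carbon atoms. C7 is the ketone carbon. C4 is bonded to C7, carries an amino group, and is joined by a double bond to C11, which carries the other amino group. C11 is bonded to an unlabelled methylene group. That methylene group is bonded to C10, also a methylene group, and C10 is bonded to C7, which completes the ring. One bond breaks and one forms. C10-C7 breaks and C10-C11 forms: the methylene carbon lets go of the carbonyl carbon and attaches to the alkene carbon on the other side of its methylene neighbour. C4-C11 drops to a single bond and C7-C4 rises to a double bond. In the product `N[C:4](=[C:7]=O)[C:11]1(N)C[CH2:10]1`, C11, C10 and the unlabelled methylene group make a ring of three carbon atoms, with an amino group on C11. C4 is attached to that ring at C11, keeps its own amino group, and is doubly bonded to C7, which is still doubly bonded to oxygen: a ketene. New at the end are the ketene and the three-membered ring; gone are the five-membered ring, the ketone and the ring alkene. The hydrogens, four on the two amino groups and four on the two methylene groups, stay on the atoms that held them at the start. The reacting atoms C10, C11, C4 and C7 form a ring of four at the saddle point.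

Side by side, each reaction turns a ring compound into an isomer of itself, each cuts a ring bond between a methylene carbon and a carbon that bears oxygen, and each leaves that oxygen-bearing carbon with a new double bond. The differences are many. One ring has four members and is lost outright; the other has five and is exchanged for a ring of three. One molecule carries an oxime and an alcohol, the other two amino groups on an alkene next to a ketone. One four-atom loop holds a hydrogen, an oxygen and two carbons; the other holds four carbons. Read off the drawings, one or more of the bonds that form or break in the first reaction end at a hydrogen atom, in the second reaction none does; both start from one molecule and end as one.

Each barrier is counted from the minimum at the reactant end of the path; all stand at ωB97M-V/def2-TZVP on geometries from B3LYP-D3(BJ)/def2-SVP in the gas phase. Zero-point and thermal terms come from a frequency calculation at B3LYP-D3(BJ)/def2-SVP, at 298.15 K. From electronic energy to free energy, the first reaction's barrier in kcal/mol reads 82.6 (electronic energy), 77.7 (zero-point energy added), 77.8 (enthalpy), 77.4 (free energy, harmonic, 1 atm), 77.6 (free energy, low modes after Grimme, 1 M). The second reaction's barrier in kcal/mol: electronic energy 79.8; with zero-point energy 76.5; enthalpy 76.9; free energy (harmonic, 1 atm) 76.2; free energy (low modes after Grimme, 1 M) 76.2. Moving the standard state from 1 atm to 1 M leaves both free-energy barriers as they are: in each reaction one species goes in and one saddle point comes out. Apart from the standard state, the last step moves the first reaction's barrier by +0.2 and the second's by 0.0 kcal/mol: the low modes' treatment after Grimme.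

For the oxime ring opening set beside the enone ring contraction, the first reaction's barrier is the higher in both: by 2.8 kcal/mol in electronic energy and by 1.4 kcal/mol in free energy (low modes after Grimme, 1 M), a gap narrower by 1.4 kcal/mol. Hydrogen travels in the oxime and carbon in the enone; in the calculation, zero-point energy shifts the first reaction's barrier by -4.9 and the second reaction's by -3.3 kcal/mol; 1.6 kcal/mol lies between the two steps, and the lower one is the first reaction's. Counting bonds to hydrogen off the two starting drawings gives seven for the hydroxy oxime and eight for the diamino enone, and above 2,500 cm-1 the first reaction has seven modes in the reactant and six at the saddle point, the second eight and eight; in both the first count equals the number of bonds to hydrogen atoms; the first reaction has one such mode fewer at its saddle point and one bond to hydrogen that breaks, O2-H2; the second reaction has none fewer and none that breaks. O2-H2 breaks in the oxime, and the computed split is that the modes above 2,500 cm-1 move the first reaction's barrier by -5.6 and the second's by +0.6 kcal/mol: the first reaction's part is the lower by 6.2 kcal/mol; all other modes together move the first's by +0.7 and the second's by -3.9 kcal/mol. In the pair at hand, one hydrogen shift and one carbon shift, as in 79 of 100 pairs of this kind, the reaction with a hydrogen among the atoms whose bonds form or break has the lower zero-point step. The modes above 2,500 cm-1 are the stretches of the bonds to hydrogen; in the first reaction the hydrogen whose bond breaks has no such stretch at the saddle point, and that stretch's zero-point energy comes off the barrier. The ring opening of the hydroxy oxime passes H2 from O2 to C9, and among the 107 reactions from one molecule, where a hydrogen goes from oxygen to carbon, the zero-point step has a median of -4.3 and its first and last tenth at -5.5 and -3.0 kcal/mol: the first reaction's, -4.9 kcal/mol, lies between these two tenths. Carbon alone moves in the ring contraction of the diamino enone, around C10, C11, C4 and C7, and among the 2,894 reactions from one molecule with no hydrogen among the atoms whose bonds form or break, whose changing bonds close a ring of four, the zero-point step has a median of -1.9 and its first and last tenth at -3.3 and -0.8 kcal/mol: the second reaction's, -3.3 kcal/mol, lies just at the first of these two tenths.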